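`COC(=O)C[N+:4](=[CH2:6])[O-:3].N#CC[CH:5]=[CH2:1]`

The drawn structures show a carbon-nitrogen double bond whose nitrogen N4 carries a formal positive charge, an oxide oxygen O3 and a methylene group that leads on to a methyl ester. Its carbon end, C6, is an unsubstituted methylene. The second molecule is a terminal alkene: C1 bears only hydrogens, and C5 bears a methylene group that ends in a cyano group. For the names used below, partner A is `[CH2:6]=[N+:4]([O-:3])CC(=O)OC`, which bears O3, N4 and C6, and partner B is `[CH2:1]=[CH:5]CC#N`, which bears C1 and C5. The product is a saturated ring of five atoms, and two new bonds are needed to make it. C6-C1 forms and O3-C5 forms, which places the cyanomethyl group on the ring carbon next to oxygen.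

From the structures alone, the forecaster reasoned that the cyano group, one saturated carbon away from the double bond, would polarise C1 and C5 only weakly. The forecaster expected an uneven saddle point all the same. It reasoned that C6-C1 joins the termini with the largest orbital coefficients at the unsubstituted end of the alkene, so this bond should be the further advanced. The contact of O3 with the substituted C5 was expected to trail and to stand at the greater distance. For the height of the climb, the forecaster assumed the range usual for an alkene without activating groups, and it thought that the binding of the complex would come on top.

The optimised saddle point, an endo arrangement in which the reacting atoms form a ring of five atoms, has 2.11 Å for C6-C1 and 2.14 Å for O3-C5 at the transition state. For the carbon-carbon contact, the forecast of 2.15 Å for C6-C1 is 0.04 Å longer than the calculated value and counts as a hit. The forecast of 2.35 Å for O3-C5 is 0.21 Å longer than the calculated value. How far has each bond come? In what comes next, by bond order is meant the Wiberg bond order in the IAO basis, by charge the IAO charge, at B3LYP-D3(BJ)/def2-SVP. Of the carbon-carbon bond the calculation says that C6-C1 has covered 43% of the way to its product bond order at the transition state, and of its companion that O3-C5 has covered 35% of the way to its product bond order. On the ranking of the two, the blind forecast that C6-C1 would be further along than O3-C5 at the transition state has the numbers leaning in its favour: they put C6-C1 ahead, though not by enough on every measure for a firm call. As to its place between the two ends of the path, the saddle point is early.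

What remains is the energy, and here barriers are counted from the complex of the two partners; unless something else is named they are given in electronic energy, in the gas phase, at B3LYP-D3(BJ)/def2-TZVP//B3LYP-D3(BJ)/def2-SVP. The climb to the saddle point comes out as a 17.3 kcal/mol barrier in electronic energy above the complex of the two partners at B3LYP-D3(BJ)/def2-TZVP//B3LYP-D3(BJ)/def2-SVP in the gas phase. The step ends with a reaction energy in electronic energy between the minima at the two ends of the path at B3LYP-D3(BJ)/def2-TZVP//B3LYP-D3(BJ)/def2-SVP in the gas phase that comes to -21.3 kcal/mol. Regarding the height, the blind forecast of 14.0 kcal/mol for the barrier in electronic energy above the complex of the two partners at B3LYP-D3(BJ)/def2-TZVP//B3LYP-D3(BJ)/def2-SVP in the gas phase lies 3.3 kcal/mol under the calculated value.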